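The step as drawn is `C(Oc1[c:4]c(C[C@](Cc2ccccc2F)(C)OC(C)=O)nc(n1)O)[CH:6]=[CH2:9]>>C[C@@](OC(=O)C)(Cc1c(F)cccc1)Cc1[c:4]2c(OC[C@@H:6]2[CH2:9])nc(n1)O`. C4 is a pyrimidine ring carbon with an open valence. On one side it has the ring carbon that bears the allyl ether oxygen, and on the other the ring carbon that bears the side chain with the acetoxy and fluorobenzyl groups. C6 is the inner alkene carbon of the allyl group, and C9 is its terminal carbon. The drawing shows C6-C4 forming, while C9-C6 becomes single.

In kind, the step is an attack of an aryl radical on an allyl group that closes a five-membered ring.

From the structures one would expect a very reactive radical at C4, with its electron in an orbital in the ring plane. The forecaster reasoned that trading a weak alkene pi bond for a strong bond to a ring carbon should release much energy. It expected an early transition state. The forecaster thought that the short tether would cost something in reaching the attack angle. Freezing three bond rotations should also cost some entropy. The forecaster expected these costs to come on top of the electronic barrier. It expected the forming bond to be long, with the small ring limiting that length.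

Turning to the two bonds, the calculation returns C9-C6 at 1.32 Å in the path's first minimum. Next comes C6-C4 measuring 2.32 Å at the saddle, beside C9-C6 at 1.34 Å in the transition structure. On the forming bond: the guess of 2.30 Å for C6-C4 is 0.02 Å shorter than the calculated value. The closed ring shows C6-C4 of length 1.52 Å at the product end and C9-C6 measuring 1.49 Å at the product end.

How high is the climb? For the energies, the measure is gas-phase free energy (low modes treated after Grimme, at 298 K and 1 atm), from the starting minimum. Both geometries and energies were produced by the neural network potential OrbMol v2. The closure faces a 2.2 kcal/mol barrier. The blind guess of 7.0 kcal/mol for the barrier lies 4.8 kcal/mol over the calculated value. For the balance of the step, the calculation puts a reaction energy of -35.0 kcal/mol from one end of the path to the other. The path started from a single initial conformer. The potential stands in for ωB97M-V in def2-TZVPD.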